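`CC(C)(C)O[C:2](=[CH2:6])[CH2:1][Se@@:7](C)=[O:3]>>CC(C)(C)O[C:2]([CH2:6][O:3][Se:7]C)=[CH2:1]`

`C[Se@:7]([CH2:1][C:2](c1cccc(Cl)c1)=[CH2:6])=[O:3]>>C[Se:7][O:3][CH2:6][C:2](c1cccc(Cl)c1)=[CH2:1]`

The two reactions shown share their class: either one, taken from left to right as drawn, is a [2,3]-sigmatropic rearrangement of an allylic sulfoxide or selenoxide (the Mislow-Evans type).

Both reactions keep one three-carbon unit, C1, C2 and C6, and a methyl group on Se7. On the left-hand side stands a selenoxide: Se7 bears O3, drawn with a double bond, and is attached to C1, while C2 carries the methylene end C6 through a double bond. On the right-hand side stands an isomer in which a chain leads from the methyl group through Se7 and O3 to C6 and on to C2, with C1 now the methylene end. The right-hand side has one new bond, C6-O3, and C1-Se7 is lost. Between the two sides, C2-C1 rises to a double bond, C6-C2 drops to a single bond, and Se7-O3 drops to a single bond. The one group changed is the group on C2: the tert-butoxy member has tert-butoxy there, attached through its oxygen, and the 3-chlorophenyl member has 3-chlorophenyl, attached through a ring carbon. On each side this group sits on C2, an atom whose bonds to C1 and C6 change, and next to C1 and C6, the atoms that carry the lost bond and the new one.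

For both members the reaction energy is taken between the reactant and the product, each at its lowest located minimum, right-hand side less left-hand side; which member has the lower, that is the more negative, reaction energy is said only for differences above 1.0 kcal/mol; reactants and products keep their gas-phase structures, and the solvent model is applied to these in a single-point calculation; what is compared throughout is the electronic reaction energy at B3LYP-D3(BJ)/def2-SVP.

In the gas phase the reaction energy of the tert-butoxy member is -16.8 kcal/mol and that of the 3-chlorophenyl member -18.1 kcal/mol; the two differ by 1.3 kcal/mol, with the 3-chlorophenyl member the lower.

Taken in a conductor-like polarizable continuum model of toluene, the reaction energy is -14.4 kcal/mol in the tert-butoxy member's case and -15.6 kcal/mol in the 3-chlorophenyl member's, so that the 3-chlorophenyl member lies 1.2 kcal/mol lower.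

On paper, the 3-chlorophenyl member's reaction forwards and the tert-butoxy member's backwards add up to an exchange, whose energy is the 3-chlorophenyl member's reaction energy less the tert-butoxy member's.

On going from the gas phase to the conductor-like model of toluene the reaction energy of the tert-butoxy member shifts by +2.4 kcal/mol, the one of the 3-chlorophenyl member by +2.5 kcal/mol; the difference was -1.3 kcal/mol and becomes -1.2 kcal/mol: a change of 0.1 kcal/mol.

For this class the count runs over 66 pairs, which draw on 59 reactions: one reaction energy shifts by 2.4 kcal/mol and a pair's difference by 0.2 kcal/mol (median sizes); in eight pairs out of ten the difference changes by 0.5 kcal/mol at most; for the 39 pairs that can be ranked in the gas phase, the ranking in the conductor-like model of toluene is the same in 29, reversed in none and too close to call in 10; this pair was itself counted for the class.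

For one more pair from the class, estimate the difference in the conductor-like model of toluene by the one in the gas phase; eight times out of ten the two lie within 0.5 kcal/mol; the ranking is kept in 29 of 39 ranked pairs; single reaction energies are shifted at least twice as much, 2.4 kcal/mol against 0.2 kcal/mol in the median; agreement between the two settings is counted; the accuracy of the continuum model is a separate matter.

This pair: a change of 0.1 kcal/mol in the difference, within the 0.5 kcal/mol that covers eight pairs in ten; the ranking is the same both times: the 3-chlorophenyl member lies lower in the gas phase and in the conductor-like model of toluene.

How often such an estimate holds was counted on some computed cases of the class; for further cases it may hold less often.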